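`C[C:2]#[N+:1][O-:3].O=[N+]([O-])/[CH:8]=[CH:7]/C1CC1>>C[C:2]1=[N:1][O:3][C@@H:7](C2CC2)[C@@H:8]1[N+](=O)[O-]`

`C[C:2]#[N+:1][O-:3].CC/[CH:7]=[CH:8]/[N+](=O)[O-]>>CC[C@@H:7]1[O:3][N:1]=[C:2](C)[C@H:8]1[N+](=O)[O-]`

As drawn, from left to right, either reaction is a 1,3-dipolar cycloaddition of a nitrile oxide to an alkene.

What stays the same in both reactions is the nitrile oxide and the nitro-bearing end of the alkene. The cyclopropyl member and the ethyl member share acetonitrile oxide, in which a methyl group stands on C2, C2 is triple-bonded to N1, and N1, with its formal positive charge, is bonded to O3, with its formal negative charge. Each alkene has a double bond C8-C7, and C8 carries a nitro group and one hydrogen. In both reactions two bonds form, C2-C8 and O3-C7, and none of the drawn bonds breaks. C8-C7 drops to a single bond, and C2-N1, triple in the nitrile oxide, is double in the product. The one group that is changed stands on C7, an atom that takes on a new bond: a cyclopropyl ring, joined through one of its three carbons, in the cyclopropyl member, and a two-carbon chain, joined through its methylene end, in the ethyl member. Each product is a five-membered ring of C2, N1, O3, C7 and C8, with C7 and C8 drawn as stereocentres.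

The zero of both barriers is the separated molecules; the barriers are told in electronic energy, in the gas phase; each structure is the one optimised at B3LYP-D3(BJ)/def2-SVP, whatever the level of its energy; at 1.0 kcal/mol or less a gap counts as too close to call.

The cyclopropyl member comes to a barrier of 13.9 kcal/mol at B3LYP/def2-SVP, the ethyl member to one of 12.8 kcal/mol; the ethyl member's is the lower by 1.1 kcal/mol.

At B3LYP-D3(BJ)/def2-SVP the calculation gives 6.5 kcal/mol for the cyclopropyl member and 5.8 kcal/mol for the ethyl member: 0.7 kcal/mol apart, and so too close to call.

The change from B3LYP/def2-SVP to B3LYP-D3(BJ)/def2-SVP moves the cyclopropyl member's barrier by -7.4 kcal/mol and the ethyl member's by -7.0 kcal/mol; with its sign, as the ethyl member's barrier less the cyclopropyl member's, the gap reads -1.1 kcal/mol and then -0.7 kcal/mol: a move of 0.4 kcal/mol.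

Taking the counted pairs of the class together, 781 pairs of 884 reactions, barriers move by 7.6 kcal/mol in the median, gaps by 0.5 kcal/mol, each taken without its sign; in eight of ten pairs the gap moves by 1.2 kcal/mol at most; among the 420 pairs with a called gap at B3LYP/def2-SVP the order is the same at B3LYP-D3(BJ)/def2-SVP for 353, the other way round for 8 and too close to call for 59; the count holds this pair too.

Should a further pair of this class come up, the gap at B3LYP-D3(BJ)/def2-SVP is estimated as the gap at B3LYP/def2-SVP, plus or minus 1.2 kcal/mol in eight cases of ten; against a gap's 0.5 kcal/mol, a barrier's own median move is 7.6 kcal/mol: twice as much or more; none of these numbers says how accurate either level is.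

This pair's own move of the gap, 0.4 kcal/mol, lies within the 1.2 kcal/mol of eight in ten; the order of the two is called at B3LYP/def2-SVP and too close to call at B3LYP-D3(BJ)/def2-SVP.

How often such an estimate holds was counted on some computed cases of the class; for further cases it may hold less often.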